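The forecaster could see the two drawn structures, the bonds that change, the level of theory and the medium; it saw no energy, no optimised geometry and no bond order. The reactant `C[C:9](=[O:1])[CH:3](C)[N:4]=O` carries a nitroso group on C3, the carbon next to the carbonyl carbon C9. In the product `C/[CH:3]=[C:9](/C)[O:1][N:4]=O` the same nitrogen, N4, sits on the former carbonyl oxygen O1. Written with labels, the step is `C[C:9](=[O:1])[CH:3](C)[N:4]=O>>C/[C:9]([O:1][N:4]=O)=[CH:3]/C`. The drawing fixes what has to happen. The bond C3-N4 breaks. The bond N4-O1 forms. C9-O1 drops to a single bond, and C3-C9 rises to a double bond. The nitroso group therefore moves across three atoms, and the reacting atoms C3, C9, O1 and N4 form a ring of four atoms at the transition state.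

From these structures the forecaster reasoned that a shift through four centres, with nitrogen passing from carbon to oxygen, should be electronically disfavoured and costly. It expected two things to soften that cost. The forecaster thought the bond from carbon to nitrogen beside a carbonyl group to be weak in itself. It also expected an enol-like delocalisation to build up over O1, C9 and C3 as the nitrogen departs. The forecaster judged the change from ketone to enol nitrite to be roughly neutral or mildly costly in energy, so it expected a transition state near the middle of the path. On the geometry the forecaster pictured nitrogen bound to both ends of the ring. The bond to carbon should then be clearly stretched but still present, and the bond to oxygen should already be formed in good part.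

The geometry comes before the energy. At the optimised saddle point, which has a single imaginary frequency of 168i cm-1, the new contact appears as N4-O1 measuring 1.94 Å at the transition state, against N4-O1 measuring 1.46 Å at the product end of the path. For this distance, the blind forecast of 1.95 Å for N4-O1 at the transition state was 0.01 Å too long, which counts as a hit. The departing bond starts from C3-N4 measuring 1.51 Å at the reactant end of the path, and the saddle point has C3-N4 measuring 2.49 Å at the transition state. The forecast of 2.15 Å for C3-N4 was 0.34 Å too short.

How far each bond has come is a question of bond order rather than of distance. A word on the definitions: the bond orders are of Wiberg's kind, in the IAO basis and the charges are IAO charges, at B3LYP-D3(BJ)/def2-SVP. The ring at the saddle point shows an N4-O1 bond order of 0.43 at the transition state and a C3-N4 bond order of 0.25. The two bonds of the carbon and oxygen frame have responded as well, with a C3-C9 bond order of 1.44 and a C9-O1 bond order of 1.25. Set against the product values, N4-O1 has covered 42% of the way to its product bond order, whereas C3-N4 has covered 77% of the way to its product bond order. Over both bonds, the two forming and breaking bonds have made 60% of their change in bond order on average. As to where the saddle point lies on the path, the blind forecast that the transition state would be central holds: the saddle point is central.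

The energies remain, and they need a convention: unless something else is named, an energy here is an electronic energy at ωB97M-V/def2-TZVP on geometries from B3LYP-D3(BJ)/def2-SVP in the gas phase, and a barrier is counted from the minimum at the reactant end of the path. Between the two minima the calculation finds a 16.7 kcal/mol reaction energy in electronic energy between the minima at the two ends of the path at ωB97M-V/def2-TZVP//B3LYP-D3(BJ)/def2-SVP in the gas phase. At this level the step is further uphill than the roughly neutral or mildly costly change that the forecaster expected. The height of the saddle point was evaluated with three functionals on one set of geometries. The functional of the geometry optimisation yields a barrier in electronic energy above the minimum at the reactant end of the path at B3LYP-D3(BJ)/def2-SVP in the gas phase that comes to 30.3 kcal/mol. A single-point evaluation with the second functional leads to a barrier in electronic energy above the minimum at the reactant end of the path at M06-2X/def2-TZVP//B3LYP-D3(BJ)/def2-SVP in the gas phase that comes to 38.9 kcal/mol. The reference value of this text is a barrier in electronic energy above the minimum at the reactant end of the path at ωB97M-V/def2-TZVP//B3LYP-D3(BJ)/def2-SVP in the gas phase that comes to 37.5 kcal/mol. Against that value, the blind forecast of 39.0 kcal/mol for the barrier in electronic energy above the minimum at the reactant end of the path at ωB97M-V/def2-TZVP//B3LYP-D3(BJ)/def2-SVP in the gas phase was 1.5 kcal/mol too high, which counts as a hit.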